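The groups at the reacting atoms can be read straight from the drawing: `O=[C:4]=[C:7](F)F.CO[C:5]#[CH:3]>>CO[C:5]1=[CH:3][C:4](=O)[C:7]1(F)F`. Two fluorine atoms sit on C7, and C7 is doubly bonded to C4. C4 carries an oxygen through a second double bond, so it has a double bond to each of its two neighbours and bears no further group. On the other partner, C5 bears a methoxy group through its oxygen atom, and C3 bears a single hydrogen. A triple bond joins C3 and C5.

What are the two molecules, then? The molecule `O=[C:4]=[C:7](F)F` is a ketene, with both fluorines on its terminal carbon, C7. The molecule `CO[C:5]#[CH:3]` is an alkyne with two different ends: the methoxy group at C5 and the hydrogen at C3.

And what comes out? The product `COC1=CC(=O)C1(F)F` contains a four-membered ring with a carbon-carbon double bond and a ring ketone.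

As drawn, from left to right, this step is a [2+2] cycloaddition of a ketene with an alkyne to a cyclobutenone.

Which atoms of the two partners join? Two bonds form. C7-C5 forms between the carbon with the two fluorines and the carbon with the methoxy group. C4-C3 forms between the carbon with the oxygen and the carbon with the hydrogen. Going round the ring as drawn, the atoms run C5, C3, C4, C7 and back to C5.

What becomes of the bonds already present between these atoms? C7-C4 drops to a single bond. C3-C5, a triple bond in the alkyne, is a double bond in the ring. The atoms of each pair stay bonded to one another, and the drawing marks no bond as broken. The carbon-oxygen double bond at C4 is drawn alike on both sides.

Where do the groups stand in the product? C7 lies between C4 and C5 and keeps both fluorines. C5 keeps the methoxy group and is doubly bonded to C3. C3 keeps its hydrogen and stands next to C4, the ring carbon that carries the oxygen. The groups on C5 and C7 therefore sit on neighbouring ring atoms.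

A bond's progress is the share made of its change in Wiberg bond order from end to end of the path; the energies, electronic, in the gas phase, at B3LYP-D3(BJ)/def2-SVP, count from the complex of the two partners. The step has a barrier of 2.9 kcal/mol and a reaction energy of -81.2 kcal/mol. At the saddle point C7-C5 measures 3.01 Å (bond order 0.03) and C4-C3 measures 2.11 Å (bond order 0.28). There the two forming bonds have come 14% of their way on the mean; in its class, 54 steps computed alike, the median is 36% and eight of ten lie between 22% and 46%: this step lies under the lower end of that span. Up to a reaction energy of -40.7 kcal/mol, their median, these steps make up the more downhill half, with saddle points at a median of 29%; the other half at 44%: in this class the bonds have come less far at the saddle points of the more downhill steps; this step is of the more downhill half. Taken class by class, 167 classes computed alike: the classes' saddle points lie at a median of 26% in the third with the most downhill median reaction energies (-107.9 kcal/mol to -35.0 kcal/mol), 39% in the middle third, 51% in the third at the uphill end (-7.8 kcal/mol to +38.4 kcal/mol); this step's class, at -40.7 kcal/mol, belongs to the first third; for related steps textbooks know this direction, the more downhill the earlier the saddle point, as the Hammond postulate. Over the steps of this step's class the bond in C7-C5's place is the further along at the saddle point in 0 of every 100, the one in C4-C3's place in 98; in 2 the two are level or no call can be made; in this step C4-C3 is the further along. On a next step of this step's class allow for 14 points to either side of the class's median: eight of ten or more of its steps lie within that; less far the more downhill that next step is.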